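Start with what is drawn. The diene `[CH2:9]=[CH:4][CH:6]=[CH2:2]` carries no substituent at all: four carbons in a row, with double bonds C9-C4 and C6-C2. C9 and C2 are its two methylene ends, and C4 and C6 are the middle carbons. All the groups sit on the dienophile `CO/[CH:3]=[CH:1]/[N+](=O)[O-]`. Its double bond runs between C3 and C1. C3 bears the methoxy group through oxygen, C1 bears the nitro group through nitrogen, and each of these two carbons keeps one hydrogen. As drawn, the two groups stand trans across that double bond.

Anyone who plans syntheses reads this pairing as a Diels-Alder reaction, with the two methylene ends of the diene reaching for the two alkene carbons of the partner. Two new bonds form, C9-C3 and C2-C1. C3-C1 drops to a single bond. C9-C4 and C6-C2 drop to single bonds as well, and C4-C6 rises to a double bond. The product is a carbocycle of six members with one double bond, and the methoxy and nitro groups stand on neighbouring ring carbons, across the ring from that double bond.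

The fork here lies in the shape of the transition state, and the list of bonds stays the same. Both paths make C9-C3 and C2-C1, and in both transition states the reacting atoms form a ring of six atoms. One path goes by the name endo and leads to `CO[C@H]1CC=CC[C@@H]1[N+](=O)[O-]`. The other goes by the name exo and leads to `CO[C@@H]1CC=CC[C@H]1[N+](=O)[O-]`. These two products are mirror images, and the hand drawn is arbitrary, since each path gives both.

What might the two groups do for the choice between these paths? From the structures alone, attention would go to the nitro group. The forecaster reasoned that the nitro group on C1 would be the part of the dienophile most ready to accept electrons from the diene. It thought that the methoxy group on C3 would partly offset that pull. The forecaster pictured the nitro group close to the diene on the endo path, and that closeness should help the reaction along. On the exo path the forecaster expected the methoxy group in that place, with no comparable help from it. The forecaster expected that the endo path would have the lower barrier.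

Unless something else is named, an energy here is an electronic energy at ωB97M-V/def2-TZVP on geometries from B3LYP-D3(BJ)/def2-SVP in the gas phase, and a barrier is counted from the separated molecules. The blind forecast that the endo path would have the lower barrier does not hold: the barrier in electronic energy above the separated molecules at ωB97M-V/def2-TZVP//B3LYP-D3(BJ)/def2-SVP in the gas phase on the endo path, 22.8 kcal/mol, and that on the exo path, 22.9 kcal/mol, are about the same.

Put as a single gap, the barrier in electronic energy above the separated molecules at ωB97M-V/def2-TZVP//B3LYP-D3(BJ)/def2-SVP in the gas phase of the exo path and that of the endo path lie 0.1 kcal/mol apart, which counts as about the same. The endo path and the exo path lie too close to name a winner.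

Next come the transition states themselves: how far have the forming bonds come, and what do the reacting carbons carry? The charges are IAO charges and the bond orders are of Wiberg's kind, in the IAO basis, at B3LYP-D3(BJ)/def2-SVP. The transition state is early in both paths. Side by side, the two paths are about the same in the mean share of their change in bond order that the two forming bonds have made, the charge on C9, the charge on C2, the charge on C3, the charge on C1 and the synchronicity, all at the transition state.

A second pair of barriers comes from the method that supplied the geometries, and here the barrier in electronic energy above the separated molecules at B3LYP-D3(BJ)/def2-SVP in the gas phase on the endo path, 16.2 kcal/mol, and that on the exo path, 16.3 kcal/mol, are about the same.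

Last come the two products, each a ring with the methoxy group on C3 and the nitro group on C1. The reaction energy in electronic energy between the separate, relaxed molecules of the two sides at ωB97M-V/def2-TZVP//B3LYP-D3(BJ)/def2-SVP in the gas phase on the endo path, -45.6 kcal/mol, and that on the exo path, -45.6 kcal/mol, are about the same.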